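In the reaction as drawn, `C[N+:9]([C-:8](c1ccccc1F)[CH:6]=[CH2:3])=[CH2:1]>>C[N:9]1[C:8](c2ccccc2F)=[CH:6][CH2:3][CH2:1]1`, a methyl group sits on N9 and a fluorophenyl ring sits on C8, with the fluorine on the ring carbon next to the one bonded to C8. As drawn, from left to right, this step is a 1,5-electrocyclisation of a C-vinyl azomethine ylide.

The reactant is an open chain of five heavy atoms, running C1, N9, C8, C6, C3. C1 is a methylene end, joined by a double bond to N9, and N9 carries the formal positive charge. C8 carries the formal negative charge and has three single bonds: to N9, to the aryl ring and to C6. C6 bears one hydrogen and is joined by a double bond to C3, the other methylene end. The two ends of the chain, C1 and C3, are not bonded to each other in the reactant. The methyl group and the aryl ring stand outside the chain, and their own bonds are the same on both sides of the reaction.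

Four bonds of the chain change. C1-C3 forms, and this new bond closes the chain. N9-C1 drops to a single bond, and so does C6-C3. C8-C6 rises to a double bond. The drawn reaction breaks no bond.

The product, `C[N:9]1[CH2:1][CH2:3][CH:6]=[C:8]1c1ccccc1F`, is a five-membered ring of N9, C8, C6, C3 and C1 with no formal charges. Its one ring double bond lies between C6 and C8, the carbon that bears the aryl ring and is bonded to N9.

Geometries from B3LYP-D3(BJ)/def2-SVP; on them electronic energies in the gas phase, barriers from the reactant at its lowest located minimum. This step's barrier is 12.0 kcal/mol at B3LYP-D3(BJ)/def2-SVP and 10.6 kcal/mol at ωB97M-V/def2-TZVP: it moves by -1.4 kcal/mol. Among the 93 steps of its class computed alike the median move is -1.6 kcal/mol; between -1.9 kcal/mol and -0.6 kcal/mol lie eight of ten: this step lies inside that span. What to allow for on a next step of this class computed alike: 1.0 kcal/mol around the barrier at B3LYP-D3(BJ)/def2-SVP with the class's median added, as in eight of ten or more of these steps. For this step too the sum came within the allowance: 10.4 kcal/mol, 0.2 kcal/mol from its barrier at ωB97M-V/def2-TZVP; taken as it is, the barrier at B3LYP-D3(BJ)/def2-SVP misses that at ωB97M-V/def2-TZVP by 1.4 kcal/mol; this step is itself among the 93 steps counted.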